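On seeing `CCCc1ccc(/[C:9]([N:8]=[N+:6]=[N-:2])=[N:4]\C)cc1>>CCCc1ccc(-[c:9]2[n:8][n:6][n:2][n:4]2C)cc1`, the forecaster thought of a conjugated chain curling round onto its own end. As drawn, from left to right, this step is an azide-tetrazole ring closure.

Take the drawing from the left. A benzene ring carries a propyl chain, and para to that chain stands C9. C9 is double-bonded to N4, which bears a methyl group. C9 is also single-bonded to N8, and from N8 the azide chain of three nitrogens runs on through N6 to N2. As drawn, N6 carries the formal plus charge and N2 the formal minus charge. The right side of the drawing shows a five-membered ring of one carbon and four nitrogens, with the aryl group and the methyl group as its two substituents. The one bond that has to form is N4-N2, which joins the imine nitrogen to the outer end of the azide.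

The forecaster reasoned that the methyl group on N4 stood on the same side as the aryl group, which would turn the lone pair of N4 toward the azide chain. It reasoned that the drawn geometry would already be the reactive one, with no prior isomerisation needed. The forecaster pictured one concerted shift of electrons, with N4 acting as the nucleophile toward N2 and the azide unit accepting them. The barrier should stay below those of all-carbon pericyclic closures because the nitrogen lone pair would take part and the new ring would bring added stabilisation. The forecaster judged the aryl ring to have small influence on the reacting ends, and it thought the methyl group would slightly help N4 as a nucleophile. The forecaster concluded with one figure for the enthalpy of activation.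

The forecaster pictured N4-N2 as still long at the transition state. It reasoned that the two ends start well apart and that the chain would have to become planar and bend inward. The forecaster argued that the closure would release energy on the way to the ring, yet that the azide chain would need heavy bending. It concluded that the transition state would be central, neither reactant-like nor product-like.

Now for the calculation, and with it the question of height. Unless something else is named, an energy here is an enthalpy at ωB97M-V/def2-TZVP on geometries from B3LYP-D3(BJ)/def2-SVP in the gas phase, and a barrier is counted from the minimum at the reactant end of the path. One check on the height concerns the surroundings of the molecule. Going from the gas phase to a conductor-like polarizable continuum model of acetonitrile at B3LYP-D3(BJ)/def2-SVP, in electronic energy, moves the barrier, counted from the reactant at its lowest located minimum, by 0.6 kcal/mol, which counts as about the same. Going from the gas phase to the SMD (solvation model based on density) continuum model of acetonitrile at B3LYP-D3(BJ)/def2-SVP, in electronic energy, lowers the barrier, counted from the reactant at its lowest located minimum, by 1.3 kcal/mol. For the height itself, on the geometries optimised at B3LYP-D3(BJ)/def2-SVP, the saddle point's and those of the minima on both sides, the barrier in enthalpy above the minimum at the reactant end of the path in the gas phase comes to 12.0 kcal/mol at B3LYP-D3(BJ)/def2-SVP, 11.1 kcal/mol at B3LYP/6-31G(d), 14.6 kcal/mol at M06-2X/6-311+G(d,p), 13.3 kcal/mol at ωB97X-D/def2-SVP and 12.8 kcal/mol at ωB97M-V/def2-TZVP. The blind forecast of 15.0 kcal/mol for the barrier in enthalpy above the minimum at the reactant end of the path at ωB97M-V/def2-TZVP//B3LYP-D3(BJ)/def2-SVP in the gas phase lies 2.2 kcal/mol over the calculated value.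

The whole step comes with a reaction energy in enthalpy between the minima at the two ends of the path at ωB97M-V/def2-TZVP//B3LYP-D3(BJ)/def2-SVP in the gas phase that comes to -22.6 kcal/mol. The path runs in one stage, with a single imaginary frequency of 283i cm-1.

Now the geometry of the ring closure. The yardstick for N4-N2 is N4-N2 at 1.35 Å at the product end of the path. The optimised structure has N4-N2 at 2.20 Å at the transition state. The forecast of 2.05 Å for N4-N2 is 0.15 Å shorter than the calculated value and counts as a hit.

Two measures remain for the electrons and the bonds. By bond order is meant the Wiberg bond order in the IAO basis, by charge the IAO charge, at B3LYP-D3(BJ)/def2-SVP. The atoms at the two ends of the chain are next. Here stand N4 with a charge of -0.32 e at the reactant end of the path and N4 with a charge of -0.25 e at the transition state. Alongside come N2 with a charge of -0.14 e at the reactant end of the path and N2 with a charge of -0.08 e at the transition state. Among the nitrogens of the new ring, the calculation has a bond order of 0.32 for N4-N2 and a bond order of 2.20 for N6-N2. Around C9 stand a bond order of 1.08 for C9-N8 and a bond order of 1.73 for N4-C9. N4-N2 stands at 23% of its change in bond order. As for its position along the path, the blind forecast that the transition state would be central does not hold: this is an early transition state.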